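The question asks which bonds change in this step, what barrier each of two calculations gives for it, and what to allow for on a next step of its class. The groups at the reacting atoms can be read off `C=[CH:8][CH:9](O)[CH:6](C)[NH:5]N>>C/[CH:6]=[CH:9]\O.C=[CH:8][NH:5]N`: C9 bears a hydroxyl group and one hydrogen, C6 bears a methyl group and one hydrogen, C8 is the inner carbon of a vinyl group attached to C9, and N5 carries one hydrogen and a terminal amino group. The bonds that change in this step: a carbon-nitrogen bond forms, a carbon-carbon bond breaks, a carbon-nitrogen bond breaks and a carbon-carbon single bond becomes a double bond; the members of its class, steps that start from one molecule, drawn from two public data sets and recomputed here, share this pattern. The class takes in which changing bonds share an atom and leaves out all else in a structure; in size the members go up to 10 non-hydrogen atoms. The reactant is a single open-chain hydrazine: its five carbons run from the vinyl end through C9 and C6 to the methyl group, and N5 is joined to C6. In the step, C9-C8 breaks, N5-C8 forms and C6-N5 breaks. At the saddle point the reacting atoms C8, C9, C6 and N5 form a ring of four atoms. Two molecules result. One is an enol, whose new double bond C9-C6 carries the hydroxyl group on C9 and the methyl group on C6, the two drawn cis. The other is a vinylhydrazine, in which N5 now bears the vinyl group through its new bond to C8. Barriers from the minimum at the reactant end of the path, in electronic energy, in the gas phase, on geometries optimised at B3LYP-D3(BJ)/def2-SVP. This step's barrier reads 77.7 kcal/mol at B3LYP/def2-SVP and 77.3 kcal/mol at B3LYP-D3(BJ)/def2-SVP, a move by -0.4 kcal/mol. For that change the class's median is -0.5 kcal/mol over 419 steps computed alike; eight of ten lie between -1.5 kcal/mol and +0.1 kcal/mol; this step lies inside that span. A small median move, -0.5 kcal/mol: the allowance is what to mind; take the barrier at B3LYP/def2-SVP of a next step computed alike and add the median of its class; the barrier at B3LYP-D3(BJ)/def2-SVP should lie within 1.0 kcal/mol of that: in the class itself that held for eight of ten or more of the steps. This step's own barriers, 77.7 kcal/mol at B3LYP/def2-SVP and 77.3 kcal/mol at B3LYP-D3(BJ)/def2-SVP, differ by 0.4 kcal/mol; the sum with the median, 77.2 kcal/mol, is 0.1 kcal/mol off, within the allowance. This step belongs to the 419 steps counted.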